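Take the step `C[C:2](c1ccc(N2C[C@@H](Cn3ccnn3)OC2=O)cc1)=[O:6].[RuH:5]<-1<-2<-3<-4<-56(<-[cH]7[c]5([cH]1[cH]2[c]4(C(C)C)[cH]73)C)<-[NH2:1]CC[N]6S(c1ccc(cc1)C)(=O)=O>>C[C@H:2](c1ccc(N2C[C@@H](Cn3ccnn3)OC2=O)cc1)[OH:6].[Ru:5]<-1<-2<-3<-4<-56(<-[cH]7[cH]5[c]4(C)[cH]3[cH]1[c]27C(C)C)[N](S(c1ccc(C)cc1)(=O)=O)CC[NH:1]6`. By the drawing, C2-H5 and O6-H1 form, and Ru5-H5 and N1-H1 break. The change drawn is a transfer of two hydrogens, one from ruthenium and one from nitrogen, to a carbonyl group. H5 is the hydride and H1 is the amine hydrogen, while C2 and O6 are the carbon and oxygen of a ketone. A neural network potential named OrbMol v2 provided both energies and geometries. Start with the metal partner. In the starting complex Ru5 bears cymene and a tosylated ethylenediamine. The cymene ring holds Ru5 side-on through all its ring carbons, and it bears a methyl group and an isopropyl group para to each other. The diamine is a chelate: N1 is its amine nitrogen, with H1 on it, and the other nitrogen carries the tosyl group and is bonded to Ru5 as well. The ketone partner carries a methyl group and a benzene ring on C2. Para on that benzene ring sits the nitrogen of an oxazolidinone ring, whose stereocentre bears a triazolylmethyl group. At the end C2 is a new stereocentre bearing the former H5 and a hydroxyl group made of O6 and the former H1, and N1 keeps its remaining hydrogen.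

The drawing leaves several matters open. Do the ketone and the metal partner meet as separate molecules or as a pair? The two molecules lie together as one complex at the start and at the end. Which way round does the ketone sit against the metal partner? In the arrangement computed, the aromatic ring on C2 points away from the ring ligand of Ru5. What of the bond lengths in the first minimum and in the second minimum? No bond lengths are given for the start and the end, as too few were checked. How far along are the hydrogens at the saddle point? C2-H5 is 1.26 Å at the saddle point, and at the saddle point Ru5-H5 comes to 1.88 Å. O6-H1 is 1.29 Å at the saddle, while at the transition state N1-H1 comes to 1.20 Å. O6-C2 stands at 1.32 Å at the transition state, and at the transition state Ru5-N1 stands at 2.08 Å. The angle Ru5-H5-C2 measures 148° at the saddle point, and the angle N1-H1-O6 is 165° at the saddle point. At the saddle point the hydride lies nearer to carbon than to the metal but still bridges both, and the proton is on the move. Do the hydrogens travel in a single passage, or in stages? A stop on the way, at an ion pair in which only the hydride has moved, is not ruled out by this method, and it would mean a second saddle point.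

What does the step cost? OrbMol v2 approximates ωB97M-V/def2-TZVPD; a small network taught at this level on like steps corrected the electronic energies. Electronic energies contain no zero-point energy, and a hydrogen moves in this step. The measure is gas-phase electronic energy, from the starting form. The way up has a 24.6 kcal/mol barrier. The barrier counts from one arrangement and conformer of the partners, and a lower one may exist. The end lies 5.3 kcal/mol above the start, and the second minimum faces a return barrier of 19.3 kcal/mol.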